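`C=C[N:9]=[N+:6]=[N-:7].C1COC(C[C:4]#[CH:3])O1`

A vinyl group stands on N9, the azide nitrogen bonded to N6, and a methylene group stands on C4, the inner carbon of the alkyne, while C3 at the alkyne's end bears one hydrogen: `C=C[N:9]=[N+:6]=[N-:7].C1COC(C[C:4]#[CH:3])O1>>C=C[n:9]1[n:6][n:7][cH:3][c:4]1CC1OCCO1`. As drawn, from left to right, this step is a 1,3-dipolar cycloaddition of an azide to an alkyne. The azide, `C=C[N:9]=[N+:6]=[N-:7]`, is vinyl azide, a chain of three nitrogens in which N6 carries the formal positive charge and N7, at the outer end, the formal negative charge. The alkyne, `[CH:3]#[C:4]CC1OCCO1`, is terminal, and its methylene group links C4 to the acetal carbon of a dioxolane ring, which contains two oxygens and three carbons. Two bonds form between the partners: N9-C4 and N7-C3. The N9-N6 and N6-N7 bonds, each drawn double in the azide, become ring bonds of the triazole `C=C[n:9]1[n:6][n:7][cH:3][c:4]1CC1OCCO1`, as does the C4-C3 triple bond. The vinyl group and the methylene group stand on neighbouring ring atoms of this triazole. A barrier is counted from the separated molecules; barriers are told in electronic energy, at B3LYP-D3(BJ)/def2-SVP; every structure stays as optimised in the gas phase; a solvent model changes the energy alone. For this step the calculation gives a barrier of 11.5 kcal/mol in the gas phase and of 14.1 kcal/mol in a conductor-like polarizable continuum model of acetonitrile; the shift with the change of medium is +2.6 kcal/mol. With 486 steps of this class counted, the shift of the barrier has +2.0 kcal/mol as its median and +1.0 kcal/mol to +3.1 kcal/mol as the span of eight in ten; this step is one of the counted; it lies within that span. Where a further step of this class comes in, the barrier in the gas phase plus 2.0 kcal/mol serves as the estimate of the one in the conductor-like model of acetonitrile; the margin that goes with the estimate is 1.1 kcal/mol (so far does the span reach from its median); the margin tells how well the one medium's barrier can stand in for the other's, nothing on the continuum model's accuracy; the margin of this class is larger than half of its median shift (1.1 kcal/mol against 2.0 kcal/mol): in eight of ten counted steps the barrier shifts the same way, by +1.0 kcal/mol at one end and +3.1 kcal/mol at the other. On the present step 11.5 kcal/mol plus 2.0 kcal/mol comes out at 13.5 kcal/mol; computed in the conductor-like model of acetonitrile, the barrier is 14.1 kcal/mol, and that leaves 0.6 kcal/mol, inside the margin; had nothing been added, 2.6 kcal/mol would lie between the two. This step's gas-phase barrier is better taken from ωB97M-V/def2-TZVP, which on the same geometries gives 19.1 kcal/mol.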